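In `[CH:4]#[CH:3].C[B:7](C)[Cl:8]>>C[B:7](C)/[CH:4]=[CH:3]\[Cl:8]`, which bonds change, and what does the barrier of this step come to?

Two bonds have to be made, C4-B7 and C3-Cl8, and one has to be broken, B7-Cl8. As drawn, from left to right, this step is a haloboration of an alkyne, boron and the halogen adding to one side over four centres. The alkyne is ethyne, `[CH:4]#[CH:3]`: C4 and C3 each carry one hydrogen and are joined by a triple bond. In the boron partner, `C[B:7](C)[Cl:8]`, B7 is bonded to two methyl groups and to Cl8. Cl8 passes from B7 to C3, and B7 takes up C4 at the other end of the alkyne. C4-C3 is drawn as a double bond in the product, `C[B:7](C)/[CH:4]=[CH:3]\[Cl:8]`. There C4 carries the boron with its two methyl groups and one hydrogen, and C3 carries Cl8 and one hydrogen. Boron and chlorine stand cis across that double bond as drawn.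

Barriers are heights above the separated molecules; no structure was relaxed in a solvent model: each such model acts on the gas-phase geometries as they are; one level serves throughout, B3LYP-D3(BJ)/def2-SVP, and the energies are electronic. The barrier of this step is 16.7 kcal/mol in the gas phase, 15.9 kcal/mol in a conductor-like polarizable continuum model of acetonitrile, a shift of -0.8 kcal/mol with the change of medium. In the class as counted, 56 steps, a median shift of -3.3 kcal/mol is found, and a span of -5.6 kcal/mol to -1.0 kcal/mol for eight of ten; this step, itself counted, lies above that span. As for a further step of this class, the barrier in the gas phase less 3.3 kcal/mol serves as the estimate of the one in the conductor-like model of acetonitrile; the margin that goes with the estimate is 2.3 kcal/mol (so far does the span reach from its median); the margin is as wide as the shift scatters in the class and says nothing of a model's accuracy; more than half of the median shift is margin here (2.3 kcal/mol of 3.3 kcal/mol): the direction carries to a further step, the size much less so. With this step's own numbers the rule reads 16.7 kcal/mol less 3.3 kcal/mol, or 13.4 kcal/mol, and the calculation in the conductor-like model of acetonitrile has 15.9 kcal/mol, so that 2.5 kcal/mol lies between the two, outside the margin; with nothing taken off the gap would be 0.8 kcal/mol: on this step the rule does worse than leaving the barrier as it is.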